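I start with the groups next to the metal, and here is the step: `[Rh+2:6]<-1<-2<-3<-4(<-[c]5([c]1(C)[c]2([c]4([c-]35C)C)C)C)([O:3]C(=[O:4])C(C)(C)C)<-[n:2]1c(-c2[cH:1]scc2NC(=O)NS(=O)(=O)C)nc(C(=O)O)c(c1O)O>>[Rh+2:6]1<-2<-3<-4<-5(<-[n:2]6c(c(O)c(C(O)=O)nc6-c6c(cs[c:1]16)NC(=O)NS(=O)(C)=O)O)(<-[O:3]=C([OH:4])C(C)(C)C)<-[c]1(C)[c]5([c]2([c]3([c-]14C)C)C)C`. The ligands on Rh6 at the start include pentamethylcyclopentadienyl and pivalate. N2 of a pyrimidine ring sits on Rh6 as well. That ring carries two hydroxyl groups and a carboxylic acid, and it joins a thiophene at the carbon beside C1. C1 itself sits next to sulfur. A urea arm with a sulfonyl end hangs on the far side of the thiophene. The drawing omits it, but at the start C1 is in contact with Rh6. In the drawing Rh6-C1 and H1-O4 form while C1-H1 breaks. The step is a carbon-hydrogen cleavage at rhodium in which a bound carboxylate takes the hydrogen. I read the pivalate again: O3 holds Rh6, and O4 stays free. Both energies and geometries were taken from OrbMol v2, a neural network potential.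

The forecaster saw the structures, the kind of step and a remark on the starting form, and no number. It reasoned that the start was already committed, with O4 poised near H1 and the costly preparation paid for, leaving a modest climb. The cationic metal stayed strongly electrophilic despite its electron-rich ring, the ring nitrogen held the heteroaryl in place, and the sulfur beside C1 made H1 relatively acidic, all of which pointed to a low, early to central proton shift. The urea-type arm was set aside, since any contact it made existed at both the start and the saddle. For the end it counted a strong metal-aryl bond and pivalic acid still held through its carbonyl oxygen, with the new O4-H1 group probably hydrogen-bonded, and it called the step moderately downhill. At the saddle it pictured Rh6-C1 nearly formed and C1-H1 clearly stretched, with the proton roughly midway to O4.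

Now the calculation. I take the metal and the carbon first. Rh6-C1 is 2.57 Å in the starting form, 2.26 Å at the top of the barrier and 2.04 Å in the final form. For Rh6-C1 in the transition structure the forecast was 2.20 Å, 0.06 Å too short. Next I follow the hydrogen on its way from carbon to oxygen. C1-H1 runs from 1.08 Å in the starting form to 1.33 Å at the top of the barrier. The guess for C1-H1 at the saddle, 1.35 Å, came out 0.02 Å too long. H1-O4 passes from 1.29 Å at the top of the barrier to 0.98 Å in the final form. I check the line along which it travels. The angle C1-H1-O4 is 172° at the top of the barrier. Then I look at the frame around the metal. Rh6-O3 comes to 2.09 Å at the top of the barrier, against 2.06 Å in the starting form and 2.18 Å in the final form. The angle N2-Rh6-C1 is 76° at the top of the barrier and 77° in the final form. The angle O3-Rh6-C1 measures 96° at the top of the barrier.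

Energies are next. OrbMol v2 was fitted to ωB97M-V/def2-TZVPD, and a small network taught at this level on similar steps corrected its electronic energies. I keep the barrier and the end apart. Barriers count from the starting form, in gas-phase electronic energy. The calculation gives this step a 6.3 kcal/mol barrier. The barrier is that of one initial conformer. The guess for the barrier, 9.0 kcal/mol, came out 2.7 kcal/mol too high. I mark where that count begins. Opening the carboxylate chelate comes before this step and is not in the barrier. Now the end of the step. Counted from the start, the final form is 4.4 kcal/mol lower. For end minus start the guess stood at -6.0 kcal/mol, 1.6 kcal/mol too low. I carry two caveats with these figures. The electronic energies include no zero-point energy, while a hydrogen moves in this step. The system bears one positive charge overall, with no counterion.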